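`N#Cc1cccc([C@@H:8]2[CH:9]=[CH:1][CH2:7][S@@:2](=O)[O:6]2)c1`

The ring of six atoms in which the bonds change at the saddle point, endo in shape, is made up of C8, C9, C1, C7, S2 and O6, in the reaction `N#Cc1cccc([C@@H:8]2[CH:9]=[CH:1][CH2:7][S@@:2](=O)[O:6]2)c1>>N#Cc1cccc(/[CH:8]=[CH:9]\[CH:1]=[CH2:7])c1.O=[S:2]=[O:6]`. The step drawn here, read from left to right, is a retro-hetero-Diels-Alder loss of sulfur dioxide from a sultine to a diene.

The starting material is the sultine `N#Cc1cccc([C@@H:8]2[CH:9]=[CH:1][CH2:7][S@@:2](=O)[O:6]2)c1`, a six-membered ring. Going round it from C8, this carbon carries one hydrogen and an aryl ring and is bonded to the ring oxygen O6. O6 is bonded to the sulfur S2. S2 carries a second oxygen, outside the ring, and is also bonded to the methylene carbon C7. C7 is bonded to C1, C1 and C9 are joined by the one carbon-carbon double bond of the ring, and C9 is bonded back to C8. As drawn, C8 and S2 are stereocentres. The products are two molecules, the diene `C=C/C=C\c1cccc(C#N)c1` and sulfur dioxide `O=S=O`.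

Two bonds break in this step, C7-S2 and C8-O6, and these two breaks release S2 and O6 from the carbon chain as one unit, with the outer oxygen still on the sulfur. No bond forms between atoms that were unbonded in the sultine. The remaining changes are changes of order. C7-C1 rises to a double bond. C9-C8 rises to a double bond. C1-C9, the double bond of the sultine, drops to a single bond. O6-S2 rises to a double bond, which gives sulfur dioxide its two equivalent sulfur-oxygen links as drawn.

Of the four carbons of the chain, only C8 bears a group other than hydrogen. That group is the aryl ring, and it has a cyano group meta to the point of attachment. C9 and C1 each carry one hydrogen on both sides of the arrow. C7 carries two hydrogens on both sides and ends as the methylene end of the diene. The aryl ring stays on C8, and in the diene as drawn it stands cis to the vinyl group across C8-C9. Neither stereocentre of the sultine remains in the products.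

Counted from the minimum at the reactant end of the path, the energies are electronic, at B3LYP-D3(BJ)/def2-SVP in the gas phase; how far a bond has come is measured by the share made of its change in Wiberg bond order from end to end of the path. 20.6 kcal/mol up to the saddle point, +7.9 kcal/mol from end to end of the path. At the saddle point C7-S2 measures 2.24 Å (bond order 0.43) and C8-O6 measures 2.00 Å (bond order 0.37). 56%: so far, on the mean, the two breaking bonds have come at the saddle point; over 134 steps of the class, computed alike, the median is 55%, and the middle eight tenths run from 52% to 57%: this step lies at the upper edge of that span, within a point of its end. Halved at the median of their reaction energies, +6.8 kcal/mol, these steps show a median of 54% at the saddle points of the less uphill half and of 56% in the other half: in this class the bonds have come less far at the saddle points of the less uphill steps; this step is of the more uphill half. Taken class by class, 159 classes computed alike: the classes' saddle points lie at a median of 26% in the third with the most downhill median reaction energies (-108.0 kcal/mol to -34.6 kcal/mol), 39% in the middle third, 51% in the third at the uphill end (-9.5 kcal/mol to +38.3 kcal/mol); this step's class, at +6.8 kcal/mol, belongs to the last third; for related steps textbooks know this direction, the more downhill the earlier the saddle point, as the Hammond postulate. Within 3 points of the median of this step's class: there lie eight of ten or more of its steps, and so much a next step of the class has to allow for; less far the less uphill that next step is.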